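The step drawn as `C[C:5]#[N+:2][N-:3]/[CH:7]=[N:6]/c1cccc(Cl)c1>>C[c:5]1[n:2][n:3][cH:7][n:6]1-c1cccc(Cl)c1` asks for one new bond, C5-N6, and the drawing shows none that breaks. The left-hand structure is an open chain. C5 carries the methyl group and a triple bond to N2, N2 bears the positive formal charge, N3 bears the negative one, C7 carries a hydrogen and a double bond to N6, and N6 carries the chlorophenyl group. Joining C5 to N6 ties the two ends of that chain into a ring, so the remaining bonds have to be redrawn. N3-C7 rises to a double bond and C7-N6 drops to a single bond. C5-N2, drawn triple on the left, drops to a double bond in the ring on the right. The product is a five-membered ring with no formal charges. As drawn, from left to right, this step is a ring closure of an N-imidoyl nitrile imine to a 4H-1,2,4-triazole.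

How high is the saddle point between these two structures? And which quantity is meant when the word barrier is used, given that one saddle point can be quoted as several numbers? The answer depends on what is counted, so the convention has to come before any figure. The setting, unless another is named: electronic energy, ωB97M-V/def2-TZVP//B3LYP-D3(BJ)/def2-SVP, the gas phase, with a barrier measured from the reactant at its lowest located minimum. The calculation finds a 4.7 kcal/mol barrier in electronic energy above the reactant at its lowest located minimum at ωB97M-V/def2-TZVP//B3LYP-D3(BJ)/def2-SVP in the gas phase.

What happens to that figure as further terms join the bare electronic energy? Zero-point energy is the vibrational energy that a molecule retains even in its lowest vibrational state. With this term included, the step shows a 4.1 kcal/mol barrier in electronic energy with zero-point energy above the reactant at its lowest located minimum at ωB97M-V/def2-TZVP//B3LYP-D3(BJ)/def2-SVP in the gas phase. At B3LYP-D3(BJ)/def2-SVP in the gas phase, electronic energy with zero-point energy in place of electronic energy moves the barrier, counted from the reactant at its lowest located minimum, by 0.6 kcal/mol: the two values count as about the same.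

Enthalpy is the next kind of energy to place. Taken as enthalpy, the same saddle point has a 3.6 kcal/mol barrier in enthalpy above the reactant at its lowest located minimum at ωB97M-V/def2-TZVP//B3LYP-D3(BJ)/def2-SVP in the gas phase. At B3LYP-D3(BJ)/def2-SVP in the gas phase, enthalpy in place of electronic energy lowers the barrier, counted from the reactant at its lowest located minimum, by 1.1 kcal/mol.

Free energy comes next, and it brings two choices: how the low modes are treated and which standard state applies. The harmonic treatment yields a 4.9 kcal/mol barrier in free energy (harmonic, 1 atm) above the reactant at its lowest located minimum at ωB97M-V/def2-TZVP//B3LYP-D3(BJ)/def2-SVP in the gas phase. At B3LYP-D3(BJ)/def2-SVP in the gas phase, free energy (harmonic, 1 atm) in place of electronic energy moves the barrier, counted from the reactant at its lowest located minimum, by 0.2 kcal/mol: the two values count as about the same. Treating the low modes after Grimme leads to a 4.7 kcal/mol barrier in free energy (low modes after Grimme, 1 atm) above the reactant at its lowest located minimum at ωB97M-V/def2-TZVP//B3LYP-D3(BJ)/def2-SVP in the gas phase. At B3LYP-D3(BJ)/def2-SVP in the gas phase, free energy (low modes after Grimme, 1 atm) in place of electronic energy moves the barrier, counted from the reactant at its lowest located minimum, by 0.0 kcal/mol: the two values count as about the same.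

The standard state is the last choice to examine, and it can be taken up under each treatment in turn. The harmonic treatment now gives a 4.9 kcal/mol barrier in free energy (harmonic, 1 M) above the reactant at its lowest located minimum at ωB97M-V/def2-TZVP//B3LYP-D3(BJ)/def2-SVP in the gas phase. At B3LYP-D3(BJ)/def2-SVP in the gas phase, free energy (harmonic, 1 M) in place of electronic energy moves the barrier, counted from the reactant at its lowest located minimum, by 0.2 kcal/mol: the two values count as about the same. The Grimme treatment now gives a 4.7 kcal/mol barrier in free energy (low modes after Grimme, 1 M) above the reactant at its lowest located minimum at ωB97M-V/def2-TZVP//B3LYP-D3(BJ)/def2-SVP in the gas phase. At B3LYP-D3(BJ)/def2-SVP in the gas phase, free energy (low modes after Grimme, 1 M) in place of electronic energy moves the barrier, counted from the reactant at its lowest located minimum, by 0.0 kcal/mol: the two values count as about the same.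

Where does the step lead, once the ring has closed? The closure shows a reaction energy of -47.9 kcal/mol in electronic energy between the minima at the two ends of the path at B3LYP-D3(BJ)/def2-SVP in the gas phase. The closure also has a reaction energy of -55.6 kcal/mol in electronic energy between the minima at the two ends of the path at ωB97M-V/def2-TZVP//B3LYP-D3(BJ)/def2-SVP in the gas phase.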